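Note to self, starting with what sits at the reacting atoms, read straight off the drawing: `O=[N+]([O-])c1ccc([C:2]#[N+:8][N-:3][C:6](c2ccccc2)=[O:5])cc1>>O=[N+]([O-])c1ccc(-[c:2]2[o:5][c:6](-c3ccccc3)[n:3][n:8]2)cc1`. The step drawn here, read from left to right, is a ring closure of an N-acyl nitrile imine to a 1,3,4-oxadiazole.

The reactant is one open chain of five reacting atoms, in the order C2, N8, N3, C6, O5. At one end, C2 carries a phenyl ring with a nitro group on the ring carbon opposite the point of attachment. At the other end, C6 carries a plain phenyl ring and is the carbon of a carbonyl group, with O5 as its oxygen. Between them stand the two nitrogens, and neither bears a substituent of its own. N8 has a formal positive charge and a triple bond to C2. N3 has a formal negative charge and single bonds to N8 and C6. The nitro group, with its own pair of formal charges, stays outside the reacting atoms, and so does each phenyl ring.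

There is one molecule here and no partner: the two ends of the chain join. The new bond is C2-O5, the one bond that forms, and no bond breaks. Three other bonds change as drawn. C6-O5 drops to a single bond. N3-C6 rises to a double bond. C2-N8 goes from a triple bond to a double bond. The formal charges on N8 and N3 are gone.

What is new in the product is a five-membered ring. O5 now bridges C2 and C6, and each of those carbons keeps its aryl ring.

Both barriers are electronic energies in the gas phase, counted from the reactant at its lowest located minimum, on geometries from B3LYP-D3(BJ)/def2-SVP. Between B3LYP-D3(BJ)/def2-SVP and ωB97M-V/def2-TZVP this step's barrier moves by -1.4 kcal/mol: from 6.1 kcal/mol to 4.7 kcal/mol. Eight of ten of the 44 steps of its class computed alike show a move between -2.2 kcal/mol and -1.3 kcal/mol, with a median of -1.4 kcal/mol: this step lies inside that span. In eight of ten or more of these steps the class's median, added to the barrier at B3LYP-D3(BJ)/def2-SVP, gave the barrier at ωB97M-V/def2-TZVP to within 0.8 kcal/mol: on a next step of the class computed alike allow for that much. Tried on this step: 4.7 kcal/mol expected, 4.7 kcal/mol found at ωB97M-V/def2-TZVP: off by 0.0 kcal/mol, inside the allowance.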